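The first reaction is `C[CH:9]([N:1]=[O:12])[C:3](=O)O>>C/[CH:9]=[N+:1](\[O-:12])[C:3](=O)O`, and the second reaction is `O[C:10](O)=[O:4].N/[CH:6]=[CH:11]\O>>N[CH:6]1[O:4][C:10](O)(O)[CH:11]1O`.

One molecule goes into the first reaction, and one molecule comes out of it. The starting material is a carboxylic acid with a chain of three carbons. Its middle carbon, C9, carries four groups: a methyl group, a hydrogen, a nitroso group and the carboxyl group. The nitroso group is made up of N1 and O12, joined by a double bond, and N1 is tied to C9 by a single bond. The carboxyl group is attached through its own carbon, C3, which bears one doubly bonded oxygen and one hydroxyl group. Each atom of the starting material is drawn without a formal charge, and N1 has two bonded neighbours, C9 and O12.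

What changes is the place of the carboxyl group: it leaves carbon and ends on nitrogen. C3-N1 forms. C9-C3 breaks. N1-O12 drops to a single bond, and C9-N1 rises to a double bond. The methyl group and the hydrogen stay on C9, and the carboxyl group keeps both of its oxygens on C3. The product has a carbon-nitrogen double bond, a positive formal charge on N1 and a negative formal charge on O12, none of which the starting material has. N1 now has three bonded neighbours, C9, C3 and O12. C9 also has three: the methyl carbon, its hydrogen and N1. The product is a nitrone whose nitrogen carries the carboxyl group. It contains the same atoms as the starting material, so the two are isomers. The two formal charges sit on neighbouring atoms. At the transition state three of the four labelled atoms, C9, N1 and C3, form a ring, and N1-O12 lies outside it.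

All barriers here stand at ωB97M-V/def2-TZVP on geometries from B3LYP-D3(BJ)/def2-SVP in the gas phase; the first reaction's barriers are counted from the minimum at the reactant end of the path, the second's from the separated molecules. Temperature 298.15 K; zero-point and thermal terms from a frequency calculation at B3LYP-D3(BJ)/def2-SVP. From electronic energy to free energy, the first reaction's barrier in kcal/mol reads 43.5 (electronic energy), 41.7 (zero-point energy added), 41.6 (enthalpy), 42.0 (free energy, harmonic, 1 atm), 41.8 (free energy, low modes after Grimme, 1 M).

Two molecules go into the second reaction, and one molecule comes out. One partner is carbonic acid: its carbon, C10, bears two hydroxyl groups and a doubly bonded oxygen, O4. The other partner is a two-carbon alkene with a double bond between C6 and C11. C6 carries an amino group and a hydrogen, and C11 carries a hydroxyl group and a hydrogen. Each partner has one double bond that takes part: C10-O4 in the acid, C11-C6 in the alkene. The two double bonds meet end to end, carbon to carbon and oxygen to carbon.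

C10-C11 forms. O4-C6 forms. C11-C6 drops to a single bond, and C10-O4 drops to a single bond. Two bonds form and none breaks, and every atom of both partners is still present in the product. The product contains a ring of four atoms, three carbons and one oxygen: O4 links C6 to C10, C10 is joined to C11, and C11 is joined to C6. C10 now has four single bonds, to its two hydroxyl groups, O4 and C11. C6 bears the amino group, a hydrogen, O4 and C11. C11 bears its hydroxyl group, a hydrogen, C10 and C6. The amino group and the three hydroxyl groups end as substituents of the ring, and the drawn product carries no formal charge. At the transition state the reacting atoms form a ring of four atoms.

From electronic energy to free energy, the second reaction's barrier in kcal/mol reads 32.1 (electronic energy), 32.1 (zero-point energy added), 31.4 (enthalpy), 44.5 (free energy, harmonic, 1 atm), 42.7 (free energy, low modes after Grimme, 1 M).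

At 298.15 K a move of the standard state from 1 atm to 1 M takes 1.9 kcal/mol (RT ln 24.46) off a free-energy barrier where two molecules become one saddle point, as in the second reaction; where one species goes in, as in the first reaction, it changes nothing. Apart from the standard state, the last step moves the first reaction's barrier by about -0.2 and the second's by about +0.2 kcal/mol: the low modes' treatment after Grimme.

Set side by side, the two drawings give a count of what goes in: two molecules go into the second reaction, one into the first reaction; in neither is a hydrogen among the atoms whose bonds form or break. Each reaction ends in one molecule that contains every atom that went in. Elsewhere the drawings part. The first reaction moves a group along one skeleton and breaks a carbon-carbon bond, while the second reaction joins two skeletons. The ring of the first reaction belongs to its transition state alone, and its drawn product is an open chain with two formal charges. The product of the second reaction keeps a ring of four atoms. Nitrogen changes its bonds in the first reaction, while in the second reaction the amino group stands on the ring untouched. The carbon-oxygen double bond of the carboxyl group stays as drawn in the first reaction, while the one of the acid is gone from the product of the second reaction.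

One drawing moves a carboxyl group and the other closes a ring: zero-point energy shifts the first reaction's barrier by -1.8 and the second reaction's by 0.0 kcal/mol; 1.8 kcal/mol lies between the two steps, and the lower one is the first reaction's. Between the nitrone-forming shift and the ring closure, in electronic energy the first reaction's barrier is the higher by 11.4 kcal/mol; in free energy (low modes after Grimme, 1 M) the two lie within 1.0 kcal/mol of each other: the gap has closed to within that mark. The first reaction starts from one molecule with one bond to break, and the second reaction starts from two molecules with two bonds to form. Step by step, the first reaction's barrier less the second's changes by -1.8 with zero-point energy, by +0.6 on the way to enthalpy, by -12.7 on the way to free energy and by +1.6 kcal/mol in the last step: together -12.3 kcal/mol, from +11.4 kcal/mol in electronic energy to -0.9 kcal/mol in free energy (low modes after Grimme, 1 M). No step moves the gap as far as the step to free energy; the parts of the step to free energy and of the last step have opposite signs. Every atom of the drawn reactants stands in each saddle point: going from enthalpy to free energy (harmonic, 1 atm) moves the second reaction's barrier by +13.1 and the first reaction's by +0.4 kcal/mol: the second reaction's step is the higher by 12.7 kcal/mol. The nitroso acid is one molecule at the start and still one structure at its saddle point. The first reaction's step from enthalpy to free energy (harmonic, 1 atm), +0.4 kcal/mol, by its parts: 0.0 from translation, +0.1 from rotation, +0.3 kcal/mol from vibrations. Carbonic acid and its alkene partner are two molecules at the start and one structure at their saddle point. The second reaction: translation +10.8, rotation +5.3, vibrations -3.0 kcal/mol: together the step of +13.1 kcal/mol from enthalpy to free energy (harmonic, 1 atm). Counted across both drawings, one molecule stands against two: translation and rotation, the motion of whole molecules, move the second reaction's barrier by +16.1 and the first reaction's by +0.1 kcal/mol: in the second reaction the vibrations give back a part of what the lost motion costs. Here the ring closure starts from two molecules and the carboxyl shift from one: as in 100 of 100 pairs of this kind, the reaction from two molecules has the higher step from enthalpy to free energy. Where two molecules must meet, the saddle point has less freedom of motion than the separate molecules; the entropy lost, times the temperature, adds to the free-energy barrier.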